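The forecaster thought first of the trifluoroacetyl group in the second molecule of this reaction. The reaction as drawn is `C[C:5]([CH:2]=[CH2:4])=[CH2:8].C[C:3](C)=[CH:6]C(=O)C(F)(F)F>>C[C:5]1=[CH:2][CH2:4][C:3](C)(C)[C@@H:6](C(=O)C(F)(F)F)[CH2:8]1`. The step drawn here, read from left to right, is a Diels-Alder reaction. Partner A is `[CH2:4]=[CH:2][C:5](=[CH2:8])C`, which bears C2, C4, C5 and C8, and partner B is `C[C:3](C)=[CH:6]C(=O)C(F)(F)F`, which bears C3 and C6. In the drawing, C4-C3 and C8-C6 form, and a six-membered ring closes. C2-C5 rises to a double bond, while C4-C2, C5-C8 and C3-C6 each drop to a single bond. C3 carries two methyl groups, C5 carries one methyl group, and C6 carries a hydrogen and the trifluoroacetyl group. The product ring has one double bond, between C5 and C2, and C6 is a stereocentre in it.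

The forecaster reasoned that the group on C6 would make partner B strongly electron-poor. Partner A should then supply the electrons, and partner B should accept them. The two new bonds were expected to be very unequal. To the forecaster C8 was the most nucleophilic end of the diene and C6 a simple methine, so C8-C6 should be well advanced at the transition state. The forecaster reasoned that approach to C3 would be difficult with two methyl groups on it, and that C4-C3 should lag far behind. The forecaster pictured a short C8-C6 contact and a long C4-C3 contact at the transition state. The trifluoroacetyl group would on its own make the alkene quite reactive. The forecaster argued that the two methyl groups on C3 would cost a good deal. The forecaster judged the pairing of the more nucleophilic diene end with the carbon next to the carbonyl to be the less favorable electronic match. The forecaster inferred a definite barrier from these opposing terms. One bond fairly well formed and the other barely started should mean intermediate overall progress, and the forecaster concluded that the transition state would be central.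

The transition state in the calculation is endo, with the carbonyl of the trifluoroacetyl group s-cis to the C3-C6 double bond, and its reacting atoms form a ring of six atoms. The geometry of this saddle point is the natural place to begin. Start at C3, where the optimised structure has C4-C3 at 1.98 Å at the transition state. The forecast of 2.65 Å for C4-C3 came out 0.67 Å too long. At the other terminus of the forming ring, the saddle point shows C8-C6 at 2.62 Å. The forecast of 2.05 Å for C8-C6 came out 0.57 Å too short. The finished ring shows C4-C3 at 1.54 Å at the product end of the path and C8-C6 at 1.55 Å.

The next question is how far the bonds have come, and by bond order is meant the Wiberg bond order in the IAO basis, by charge the IAO charge, at B3LYP-D3(BJ)/def2-SVP. The saddle point carries a C4-C3 bond order of 0.52 at the transition state and a C8-C6 bond order of 0.20. Across the two forming bonds the same structure has a synchronicity of 0.56 at the transition state. Within the diene chain the saddle point has a C2-C5 bond order of 1.34 at the transition state, a C4-C2 bond order of 1.39 and a C5-C8 bond order of 1.53. Between the alkene carbons of partner B stands a C3-C6 bond order of 1.30. C4-C3 has made 53% of its change in bond order, and C8-C6 has made 21% of its change in bond order. On average the two forming bonds stand at 37% of their change in bond order. The blind forecast that the transition state would be central does not hold: the transition state is early. At the transition state, C8-C6 is less advanced than C4-C3, and along the path C4-C3 changes before C8-C6. Along the path the bonds change in one stage.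

Energies come next, and here the level is ωB97X-D/def2-TZVP//B3LYP-D3(BJ)/def2-SVP in the gas phase, energies are told in electronic energy with zero-point energy and a barrier is measured from the separated molecules, save where something else is named. Between the two ends of the step stands a reaction energy of -35.8 kcal/mol in electronic energy with zero-point energy between the separate, relaxed molecules of the two sides at ωB97X-D/def2-TZVP//B3LYP-D3(BJ)/def2-SVP in the gas phase. The climb to the transition state can be split into three terms. The 21.6 kcal/mol of electronic energy to distort partner A, the 18.7 kcal/mol of electronic energy to distort partner B and the electronic interaction energy of -28.9 kcal/mol between them add up to the barrier of 11.4 kcal/mol in electronic energy above the separated molecules at B3LYP-D3(BJ)/def2-SVP in the gas phase. The electronic distortion energy of partner B at B3LYP-D3(BJ)/def2-SVP in the gas phase, 18.7 kcal/mol, is smaller than that of partner A, 21.6 kcal/mol. The final figure for the climb is a 22.2 kcal/mol barrier in electronic energy with zero-point energy above the separated molecules at ωB97X-D/def2-TZVP//B3LYP-D3(BJ)/def2-SVP in the gas phase. The blind forecast of 24.0 kcal/mol for the barrier in electronic energy with zero-point energy above the separated molecules at ωB97X-D/def2-TZVP//B3LYP-D3(BJ)/def2-SVP in the gas phase came out 1.8 kcal/mol too high, which counts as a hit.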